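Study note on one step. What the forecaster had: the structures, the bonds that change and what was asked. What it lacked: every number of the calculation. The reaction as drawn is `CO[c:4]1[cH:2][cH:9]o[cH:7]1.c1coc([CH:6]=[O:5])n1>>CO[C:4]1=[CH:2][C@H:9]2O[C@@H:7]1[O:5][C@H:6]2c1ncco1`. The step drawn here, read from left to right, is a hetero-Diels-Alder reaction of a diene with a heterodienophile. Reading the labels, partner A is `CO[c:4]1[cH:2][cH:9]o[cH:7]1`, which bears C2, C4, C7 and C9, and partner B is `[O:5]=[CH:6]c1ncco1`, which bears O5 and C6.

Partner A is a five-membered ring with one ring oxygen, and that oxygen joins C7 and C9. C4 carries the methoxy group, and C2 links C4 to C9. Partner B is an aldehyde: C6 is double-bonded to O5 and carries a five-membered ring with nitrogen and oxygen in it. Two bonds form, C9-C6 and C7-O5. C2-C4 rises to a double bond in the product. C9-C2, C4-C7 and C6-O5 each drop to a single bond. The product is a bridged bicycle in which C7 carries two oxygens. The reacting atoms form a ring of six atoms at the transition state, and the arrangement is endo.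

The forecaster pictured partner A as the electron-rich side. It reasoned that the methoxy group would add to that donor character. It thought that C6 would be the electrophilic site. The forecaster argued that the heteroaryl ring on C6 would sharpen that character. It reasoned that attack of C9 on C6 would build positive character at C7. It expected the ring oxygen and the methoxy group to stabilize that charge, but was probably mistaken about the methoxy group, which sits on the middle carbon of the would-be allyl cation and cannot share the charge by resonance. It expected O5 to carry negative character meanwhile. From this the forecaster concluded that C9-C6 would stand at a short distance and C7-O5 at a clearly wider one. The forecaster reasoned that partner A would have to give up the stabilization of its ring. It thought the carbonyl group would be a weak partner with no acid present. It assumed the methoxy group and the heteroaryl aldehyde would take something off that cost. The forecaster judged that this degree of bond formation would make the transition state central.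

Now the calculation, and first the saddle point itself. The optimised structure has a single imaginary frequency of 531i cm-1, and the path has a single stage. C9-C6 makes up 63% of the stretching of the two forming bonds in the imaginary mode, and C7-O5 makes up 37% of the stretching of the two forming bonds in the imaginary mode.

Then the carbon-carbon bond. The saddle point has a C9-C6 distance of 1.95 Å at the transition state, and the forecast of 2.05 Å for C9-C6 came out 0.10 Å too long, which counts as a hit. The other new bond is the carbon-oxygen one. Its structure shows a C7-O5 distance of 1.94 Å. The forecast of 2.35 Å for C7-O5 came out 0.41 Å too long. For scale, the calculation has a C9-C6 distance of 1.59 Å at the product end of the path and a C7-O5 distance of 1.45 Å.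

A convention for what comes next. By bond order is meant the Wiberg bond order in the IAO basis, by charge the IAO charge, at B3LYP-D3(BJ)/def2-SVP. The bond order of C9-C6 at the transition state, 0.53, is larger than that of C7-O5, 0.41. Inside partner A the saddle point shows a C2-C4 bond order of 1.51 at the transition state, a C9-C2 bond order of 1.21 and a C4-C7 bond order of 1.16. Partner B shows a C6-O5 bond order of 1.34. How far have the two forming bonds come? C9-C6 has made 58% of its change in bond order, and C7-O5 has made 45% of its change in bond order. The two forming bonds have made 51% of their change in bond order on average, and the blind forecast that the transition state would be central holds: the saddle point is central.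

Now the energy. Unless something else is named, barriers are counted from the separated molecules and given in electronic energy, in the gas phase, at PBE0-D3(BJ)/def2-SVP//B3LYP-D3(BJ)/def2-SVP. The overall step comes with a reaction energy that comes to -6.9 kcal/mol between the separate, relaxed molecules of the two sides, in electronic energy at PBE0-D3(BJ)/def2-SVP//B3LYP-D3(BJ)/def2-SVP in the gas phase. For the frontier orbitals of the separate partners, the gap from the HOMO of partner B to the LUMO of partner A at B3LYP-D3(BJ)/def2-SVP, 7.8 eV, is larger than the gap from the HOMO of partner A to the LUMO of partner B at B3LYP-D3(BJ)/def2-SVP, 3.4 eV. Splitting the saddle point into its parts, the 29.2 kcal/mol of electronic energy to distort partner A, the 19.1 kcal/mol of electronic energy to distort partner B and the electronic interaction energy of -29.8 kcal/mol between them add up to the barrier of 18.5 kcal/mol in electronic energy above the separated molecules at B3LYP-D3(BJ)/def2-SVP in the gas phase. A quick check on the surroundings. At B3LYP-D3(BJ)/def2-SVP, in electronic energy, the SMD (solvation model based on density) continuum model of toluene in place of the gas phase moves the barrier, counted from the separated molecules, by 0.3 kcal/mol: the two values count as about the same. At B3LYP-D3(BJ)/def2-SVP, in electronic energy, the SMD (solvation model based on density) continuum model of acetonitrile in place of the gas phase moves the barrier, counted from the separated molecules, by 0.3 kcal/mol: the two values count as about the same. Last comes the height of the barrier across the methods. Keeping the structures of the saddle point and of the minima on both sides as B3LYP-D3(BJ)/def2-SVP gave them, the barrier in electronic energy above the separated molecules in the gas phase is 18.5 kcal/mol at B3LYP-D3(BJ)/def2-SVP, 17.2 kcal/mol at B3LYP-D3(BJ)/6-31G(d), 19.4 kcal/mol at ωB97X-D/def2-SVP, 22.9 kcal/mol at ωB97X-D/def2-TZVP and 14.6 kcal/mol at PBE0-D3(BJ)/def2-SVP. The blind forecast of 25.0 kcal/mol for the barrier in electronic energy above the separated molecules at PBE0-D3(BJ)/def2-SVP//B3LYP-D3(BJ)/def2-SVP in the gas phase came out 10.4 kcal/mol too high.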